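We have two drawings up on the board: `C[CH:7]=[O:5].N[C:8](N)=[N:3]O>>C[CH:7]1[O:5][C:8](N)(N)[N:3]1O` is the first reaction, `[CH2:11]=[NH:1].[H]/N=C(N)\[CH:13]=[N:12]\[H]>>[H]/N=C(/N)[CH:13](/[NH+:1]=[C-:11]/[H])[NH2:12]` the second.

Take the first reaction and go through the left side atom by atom. One molecule is an aldehyde: C7 carries a methyl group and a hydrogen, and it is double-bonded to O5. Beside it stands a molecule built around C8, which bears two amino groups and a double bond to N3, and N3 bears a hydroxy group. Now we read across the arrow and ask who has a new neighbour. N3 has C7, and O5 has C8. So C7-N3 forms and O5-C8 forms, and no bond breaks as drawn. C7-O5 drops to a single bond, and C8-N3 drops to a single bond. We can trace the new ring with a finger: from C7 to O5, on to C8, on to N3 and back to C7. The product carries a four-membered ring of two carbons, one oxygen and one nitrogen, and no double bond is left anywhere in its drawing. C7 has kept its methyl group and its hydrogen, C8 has kept both amino groups, and N3 has kept its hydroxy group. Every hydrogen stays on the atom that carried it at the start. In the optimised transition state the reacting atoms form a ring of four atoms.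

The level is ωB97M-V/def2-TZVP on geometries from B3LYP-D3(BJ)/def2-SVP in the gas phase throughout; each barrier is counted from the separated molecules. A frequency calculation at B3LYP-D3(BJ)/def2-SVP gives the zero-point and thermal terms; the temperature is 298.15 K. The barrier of the first reaction, kind by kind, in kcal/mol: 27.8 (electronic energy), 29.5 (with zero-point energy), 28.5 (enthalpy), 42.4 (free energy, harmonic, 1 atm), 40.6 (free energy, low modes after Grimme, 1 M).

Now we move over to the second reaction and read its left side the same way. One molecule is an imine with a methylene end: C11 carries two hydrogens, one of them named H11, and it is double-bonded to N1, which carries one hydrogen. The other molecule is a short open chain. C13 carries one hydrogen and is double-bonded to N12, which has a hydrogen of its own, and the neighbouring carbon bears an amino group and a further imine nitrogen. Across the arrow, H11 has moved from carbon to nitrogen: C11-H11 breaks and N12-H11 forms. C13-N1 forms as well, and C13-N12 drops to a single bond. N12 is now an amino group on C13, and C13 carries N1, N12, its hydrogen and the neighbouring carbon. What is new at the end is a pair of formal charges. N1 bears a plus and C11 bears a minus, the two are still drawn with a double bond between them, and one hydrogen remains on C11. The neighbouring carbon with its amino group and its further imine nitrogen stays as drawn, and the product is an open chain with no ring in it.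

The second reaction's barrier in kcal/mol: electronic energy 30.2; with zero-point energy 30.1; enthalpy 28.8; free energy (harmonic, 1 atm) 42.0; free energy (low modes after Grimme, 1 M) 40.2. Moving the standard state from 1 atm to 1 M lowers both free-energy barriers by 1.9 kcal/mol at 298.15 K (RT ln 24.46): in each reaction two molecules become one saddle point. What is left of the last step once the standard state is set aside, about +0.1 in the first reaction and about +0.2 kcal/mol in the second, is the low modes' treatment after Grimme.

Back at the board, we put the two drawings next to each other. Both turn a carbon-nitrogen double bond into a single bond, and both make a new bond from a nitrogen to a carbon. Beyond that, the drawings part ways. A ring stands in the product on the left of the board, an open chain in the other. Formal charges appear in the product of the second reaction alone. An oxygen takes part in the changing bonds of the first reaction, whereas the atoms at the changing bonds of the second are carbon, nitrogen and hydrogen. Around the four-membered ring, the hydrogens sit on the methyl group, on C7, on both amino groups and on the hydroxy oxygen. In the open chain and its imine partner they sit on C11, N1, C13 and N12, on the amino group and on the further imine nitrogen.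

With the two drawings side by side, one or more of the bonds that form or break in the second reaction end at a hydrogen atom, in the first reaction none does; both start from two molecules and end as one; the two are paired because their electronic barriers lie within 5.0 kcal/mol, their heavy atoms within three, they share no molecule and are not of one class. In electronic energy the second reaction's barrier is the higher by 2.4 kcal/mol; in free energy (low modes after Grimme, 1 M) the two lie within 1.0 kcal/mol of each other: the gap has closed to within that mark. Step by step, the first reaction's barrier less the second's changes by +1.8 with zero-point energy, by +0.3 on the way to enthalpy, by +0.7 on the way to free energy and by 0.0 kcal/mol in the last step: together +2.8 kcal/mol, from -2.4 kcal/mol in electronic energy to +0.4 kcal/mol in free energy (low modes after Grimme, 1 M); a plus raises the first reaction's barrier against the second's. No other step moves the gap as far as zero-point energy does; among pairs of this kind (a hydrogen at the changing bonds in one reaction alone; both from two molecules to one) chosen as this one is, computed alike, in which one step leads at all, it is that step in 57 of every 100. With zero-point energy the second reaction's barrier changes by -0.1 and the first reaction's by +1.7 kcal/mol: the lower step is the second reaction's.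

C11-H11 is the bond that breaks in the second reaction, and it sits at the methylene end of the imine, on the carbon double-bonded to N1.

As drawn, the first reaction starts with nine bonds to hydrogen, the second with eight. Above 2,500 cm-1 the first reaction has nine modes in the two separate molecules and nine at the saddle point, the second eight and seven; in both the first count equals the number of bonds to hydrogen atoms; in the second reaction one bond to hydrogen breaks, C11-H11, and one such mode is missing at the saddle point; in the first reaction none breaks and none is missing. Of the two zero-point steps the modes above 2,500 cm-1 give -0.2 in the first reaction and -4.2 kcal/mol in the second, the lower in the second reaction; all other modes together give +1.9 in the first and +4.1 kcal/mol in the second. In the second reaction all other modes together give back about what the modes above 2,500 cm-1 take. As in 67 of 100 pairs of this kind, the reaction with a hydrogen among the atoms whose bonds form or break has the lower zero-point step; this share is counted over all pairs of the kind, and asks only which zero-point step is the lower.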